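`C[CH2:2][CH:3]=O.N/[CH:1]=[CH:6]\N`

Four carbon atoms make up the ring in which the bonds change: C2 and C3 of the aldehyde `C[CH2:2][CH:3]=O`, and C1 and C6 of the diamine `N/[CH:1]=[CH:6]\N`. In the aldehyde, C2 is the methylene carbon and C3 is the carbon of the formyl group, and the two are joined by a single bond. In the diamine, C1 and C6 are the two ends of the double bond, and each of them carries an amino group.

The product `C[CH2:2][CH:6](N)[CH:1](N)[CH:3]=O` shows what has to happen in this ring. C2-C6 forms, C3-C1 forms, and C2-C3 breaks. C6-C1 drops to a single bond. The two carbons of the diamine are thus set between the ethyl group and the formyl group of the aldehyde.

Three questions are open. Do the bonds change one after the other, and in which sequence? Where on the path does the transition state lie? How high is the barrier?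

Two conventions are needed for what comes next. On the bonds, the bond orders are of Wiberg's kind, in the IAO basis. On the energies, unless something else is named, an energy here is an electronic energy at B3LYP-D3(BJ)/def2-SVP in the gas phase, and a barrier is counted from the complex of the two partners.

Where do the four carbons stand at the reactant end of the path? The distances from C3 to C1 and from C2 to C6 are the things to look at there, beside the bond that holds the aldehyde in one piece. The calculation finds that at 1% of the stretch of the path in which the bonds change the electronic energy at B3LYP-D3(BJ)/def2-SVP in the gas phase is 10.8 kcal/mol above the complex of the two partners, with C2-C6 at 2.90 Å (bond order 0.00), C3-C1 at 2.33 Å (0.15), C2-C3 at 1.52 Å (0.99).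

Which of the two new bonds takes the lead from there? As for the two contacts between the partners, along the path C2-C6 lags behind C3-C1. The same question can be put for the formyl carbon alone, which gives up one neighbour and takes on another. On this carbon, along the path C3-C1 changes before C2-C3.

Where does the top of the path lie? By the calculation, the transition state comes at 57% of the stretch of the path in which the bonds change.

What does the ring look like on the product side of the top? The methylene carbon C2 is the atom to watch now, with its old partner on one side and its new one on the other. The calculation finds that at 74% of the stretch of the path in which the bonds change the electronic energy at B3LYP-D3(BJ)/def2-SVP in the gas phase is 42.1 kcal/mol above the complex of the two partners, with C2-C6 at 2.22 Å (bond order 0.54), C3-C1 at 1.53 Å (0.92), C2-C3 at 2.24 Å (0.21).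

How high is the top itself? The path's own level gives a barrier of 50.6 kcal/mol in electronic energy above the complex of the two partners at B3LYP-D3(BJ)/def2-SVP in the gas phase. On the same geometries the second level gives a barrier of 53.9 kcal/mol in electronic energy above the complex of the two partners at ωB97M-V/def2-TZVP//B3LYP-D3(BJ)/def2-SVP in the gas phase.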